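Three groups sit around the reacting atoms in `COC(OC)/[C:1](=[N:2]\C)[O:9][c:4]1ccccc1>>COC(OC)[C:1]([N:2](C)[c:4]1ccccc1)=[O:9]`: a dimethoxymethyl group on C1, a methyl group on N2, and a phenyl ring joined through its carbon C4 to O9. As drawn, from left to right, this step is a Chapman rearrangement.

The reactant, `C/[N:2]=[C:1](/[O:9][c:4]1ccccc1)C(OC)OC`, is an imidate. C1 has three neighbours in it: N2, held by a double bond; O9, held by a single bond; and the carbon of the dimethoxymethyl group, which bears two methoxy groups and one hydrogen. N2 has two neighbours, C1 and the methyl carbon. O9 bridges C1 and C4, and the phenyl ring carries no further substituent.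

The four labelled atoms C1, N2, O9 and C4 are the whole of the change. Two of the bonds between them are made or broken, and two change their order. C4-O9 breaks, which leaves O9 with C1 as its one neighbour. In the product, `COC(OC)[C:1](=[O:9])[N:2](C)[c:4]1ccccc1`, C4-N2 is the new bond, and N2 now bears the phenyl ring, the methyl group and C1. O9-C1 rises to a double bond, so C1 is now a carbonyl carbon, and C1-N2 drops to a single bond. The product is a tertiary amide. The dimethoxymethyl group stays on C1 with all its bonds as drawn in the reactant, and the methyl group stays on N2.

Barriers from the reactant at its lowest located minimum, in electronic energy, in the gas phase, on geometries optimised at B3LYP-D3(BJ)/def2-SVP. -0.8 kcal/mol: by so much this step's barrier moves from B3LYP/def2-SVP, 41.9 kcal/mol, to B3LYP-D3(BJ)/def2-SVP, 41.1 kcal/mol. In its class, 117 steps computed alike, the same change comes to -0.3 kcal/mol in the median and to between -1.6 kcal/mol and +0.2 kcal/mol in eight of ten: this step lies inside that span. The class's median move, -0.3 kcal/mol, is small: what counts on a next step of this class computed alike is the allowance: the barrier at B3LYP/def2-SVP with the median added came within 1.3 kcal/mol of the barrier at B3LYP-D3(BJ)/def2-SVP in eight of ten or more of these steps. For this step too the sum came within the allowance: 41.6 kcal/mol, 0.5 kcal/mol from its barrier at B3LYP-D3(BJ)/def2-SVP; with nothing added the two barriers lie 0.8 kcal/mol apart; this step is one of the 117 steps counted.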